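Let us start with what is drawn. The ketene `C[CH:5]=[C:6]=O` carries a methyl group on C5, the carbon next to C6. The aldehyde `[O:1]=[CH:2]C(F)F` carries a difluoromethyl group on C2, the carbon double-bonded to O1. Two bonds form, C5-C2 and C6-O1, while C5-C6 and C2-O1 each drop to a single bond. The product `C[C@@H]1C(=O)O[C@H]1C(F)F` holds a four-membered ring.

What should we anticipate from these groups? The forecaster reasoned that the methyl group on C5 should raise the cost slightly. It reasoned that the difluoromethyl group should make C2 more electrophilic, but that it should also weaken O1 as a donor toward C6. The forecaster concluded that the barrier should sit somewhat below that of a plain aliphatic aldehyde, and that rehybridizing two centers while building the ring would still have to be paid for. For the overall energy, the forecaster argued that trading the cumulene and the carbonyl pi bond for two sigma bonds and an ester carbonyl should pay strongly, and that the new ring would hand part of that gain back. It also expected the difluoromethyl group to weaken the C2-O1 bond slightly.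

Before we write any energy on the board, we fix our convention: barriers are counted from the separated molecules; unless something else is named they are given in electronic energy, in the gas phase, at ωB97M-V/def2-TZVP//B3LYP-D3(BJ)/def2-SVP. For this step the calculation gives a barrier in electronic energy above the separated molecules at ωB97M-V/def2-TZVP//B3LYP-D3(BJ)/def2-SVP in the gas phase that comes to 20.4 kcal/mol. The blind forecast of 30.0 kcal/mol for the barrier in electronic energy above the separated molecules at ωB97M-V/def2-TZVP//B3LYP-D3(BJ)/def2-SVP in the gas phase came out 9.6 kcal/mol too high. Between reactants and product we have a reaction energy in electronic energy between the separate, relaxed molecules of the two sides at ωB97M-V/def2-TZVP//B3LYP-D3(BJ)/def2-SVP in the gas phase that comes to -39.7 kcal/mol. Concerning that balance, the blind forecast of -26.0 kcal/mol for the reaction energy in electronic energy between the separate, relaxed molecules of the two sides at ωB97M-V/def2-TZVP//B3LYP-D3(BJ)/def2-SVP in the gas phase came out 13.7 kcal/mol too high.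

Now we walk the same saddle point through the kinds of energy. Zero-point energy is the vibrational energy that a molecule keeps even in its lowest state. Including it, we write down a barrier in electronic energy with zero-point energy above the separated molecules at ωB97M-V/def2-TZVP//B3LYP-D3(BJ)/def2-SVP in the gas phase that comes to 22.1 kcal/mol. Enthalpy comes next, with a barrier in enthalpy above the separated molecules at ωB97M-V/def2-TZVP//B3LYP-D3(BJ)/def2-SVP in the gas phase that comes to 21.3 kcal/mol. Passing to free energy, we arrive at a barrier in free energy (harmonic, 1 atm) above the separated molecules at ωB97M-V/def2-TZVP//B3LYP-D3(BJ)/def2-SVP in the gas phase that comes to 34.6 kcal/mol. The low modes get their own treatment in a barrier in free energy (low modes after Grimme, 1 atm) above the separated molecules at ωB97M-V/def2-TZVP//B3LYP-D3(BJ)/def2-SVP in the gas phase that comes to 35.0 kcal/mol. The standard state is the remaining term, and on the harmonic route we reach a barrier in free energy (harmonic, 1 M) above the separated molecules at ωB97M-V/def2-TZVP//B3LYP-D3(BJ)/def2-SVP in the gas phase that comes to 32.7 kcal/mol. On the low-mode route we reach a barrier in free energy (low modes after Grimme, 1 M) above the separated molecules at ωB97M-V/def2-TZVP//B3LYP-D3(BJ)/def2-SVP in the gas phase that comes to 33.1 kcal/mol.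

So far each count has started from the separated molecules. Where else can we start? The other zero is the complex that the two partners form, and from it the calculation has a barrier in electronic energy above the complex of the two partners at ωB97M-V/def2-TZVP//B3LYP-D3(BJ)/def2-SVP in the gas phase that comes to 23.6 kcal/mol. Our free-energy entry from that complex is a barrier in free energy (harmonic, 1 atm) above the complex of the two partners at ωB97M-V/def2-TZVP//B3LYP-D3(BJ)/def2-SVP in the gas phase that comes to 27.6 kcal/mol. Counted from the complex of the two partners the barrier in electronic energy at B3LYP-D3(BJ)/def2-SVP in the gas phase is 5.6 kcal/mol higher than counted from the separated molecules. Keep basis-set superposition in mind: with a double-zeta basis, partners that sit close use each other's basis functions, so the complex and the saddle point both come out a few kcal/mol too low relative to the separated molecules.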